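As drawn in `C[C:6]([CH:3]=[CH2:7])=[CH2:8].COC(=O)[C:5](Br)=[CH2:2]>>COC(=O)[C@@:5]1(Br)[CH2:7][CH:3]=[C:6](C)[CH2:8][CH2:2]1`, a methyl group sits on C6 and C3 bears one hydrogen, while C7, C8 and C2 are unsubstituted methylene ends; C5 carries a bromine atom and a methyl ester group. One molecule is isoprene, a diene whose two double bonds, C7-C3 and C6-C8, are joined by the single bond C3-C6. The other, the dienophile, is the methyl ester of alpha-bromoacrylic acid, with its double bond between C5 and C2. The two end carbons of the diene add across that double bond: C7-C5 forms on one side of the new ring and C8-C2 forms on the other. No bond breaks. Inside the diene, C7-C3 drops to a single bond, C6-C8 drops to a single bond and C3-C6 rises to a double bond; in the dienophile, C5-C2 drops to a single bond. The product has a new ring of six carbons, and C5 now bears bromine, the ester group, C7 and C2. The transition state is endo, with the methoxycarbonyl group as the reference group, and s-cis.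

We have computed 42 reactions of this reaction's class ourselves and counted them into a card (a summary in numbers, counted over reactions of one class); as drawn, each of them is a Diels-Alder reaction; all of them pair a 2-substituted open-chain diene with a 1,1-disubstituted alkene; of each the card counts the path that puts the dienophile's carbonyl, cyano or nitro group endo (under the diene, towards its two inner carbons) and places the carbon that bears it 1,4 to the diene's substituted carbon on the new ring. Measured from the separated molecules, every barrier here is an electronic energy at ωB97M-V/def2-TZVP//B3LYP-D3(BJ)/def2-SVP in the gas phase. The barriers on the card centre on a median of 16.1 kcal/mol and, for eight of ten, stay between 12.9 kcal/mol and 18.7 kcal/mol. As an estimate for a member left out, the median of the others has a mean absolute error of 1.8 kcal/mol; for 60% of the members it lies within two kcal/mol. The card's estimate for this reaction, made without it, comes to 16.2 kcal/mol. Computed for this reaction itself, the barrier is 15.9 kcal/mol. The range of eight in ten of the card's barriers has this one inside it. By 0.3 kcal/mol the estimate is too high: a miss smaller than the card's mean error, 1.8 kcal/mol. At the saddle point, for C7-C5 the card's middle eight tenths run from 2.52 Å to 2.87 Å, the card's estimate is 2.70 Å, the calculated length 2.62 Å; for C8-C2 the card's middle eight tenths run from 1.97 Å to 2.08 Å, the card's estimate is 2.02 Å, the calculated length 2.01 Å. Which of the two forming bonds is the longer, the estimate has right: C7-C5.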